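Take the ring of five reacting atoms at the saddle point of this reaction: `CC(C)/[CH:6]=[S+:2]/[O-:9].C/[CH:7]=[CH:5]/C=O>>CC(C)[C@@H:6]1[S:2][O:9][C@@H:5](C=O)[C@@H:7]1C`. That ring runs through C6, S2, O9, C5 and C7. Where does each atom come from? C6, S2 and O9 belong to `CC(C)/[CH:6]=[S+:2]/[O-:9]`, in which C6 carries the isopropyl group, S2 the formal positive charge and O9 the formal negative charge. C7 and C5 belong to `C/[CH:7]=[CH:5]/C=O`, in which C7 carries the methyl group and C5 the aldehyde group.

What has to change? Two bonds form: C6-C7 and O9-C5. C6-S2 drops to a single bond. C7-C5 drops to a single bond. In the product, `CC(C)[C@@H:6]1[S:2][O:9][C@@H:5](C=O)[C@@H:7]1C`, you find S2 bonded to both C6 and O9, and C7 bonded to both C5 and C6.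

As drawn, from left to right, this step is a 1,3-dipolar cycloaddition of a sulfine (a thiocarbonyl oxide) to an alkene.

The saddle point, which is exo and has the aldehyde carbonyl group s-cis to the reacting C7-C5 double bond, and the minima on both sides were optimised at B3LYP-D3(BJ)/def2-SVP in the gas phase. Each further level you meet here is a single point on those structures. Now ask three things. How high is the barrier at the level that found the structures? What does each further level give? And how far apart do those numbers lie?

One convention before any energy: unless something else is named, an energy here is an electronic energy at B3LYP-D3(BJ)/def2-SVP in the gas phase, and a barrier is counted from the separated molecules. For the level that found the structures, the calculation has a barrier of 7.0 kcal/mol in electronic energy above the separated molecules at B3LYP-D3(BJ)/def2-SVP in the gas phase. Next comes a barrier of 17.6 kcal/mol in electronic energy above the separated molecules at B3LYP/def2-SVP//B3LYP-D3(BJ)/def2-SVP in the gas phase. The remaining single point brings a barrier of 10.3 kcal/mol in electronic energy above the separated molecules at M06-2X/6-31G(d)//B3LYP-D3(BJ)/def2-SVP in the gas phase.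

What about the two ends of the step, reactants against product? Here the calculation has a reaction energy of -38.7 kcal/mol in electronic energy between the separate, relaxed molecules of the two sides at B3LYP-D3(BJ)/def2-SVP in the gas phase. The next single point yields a reaction energy of -28.3 kcal/mol in electronic energy between the separate, relaxed molecules of the two sides at B3LYP/def2-SVP//B3LYP-D3(BJ)/def2-SVP in the gas phase. The remaining one yields a reaction energy of -48.0 kcal/mol in electronic energy between the separate, relaxed molecules of the two sides at M06-2X/6-31G(d)//B3LYP-D3(BJ)/def2-SVP in the gas phase.

How far apart are the barriers? Take the levels in the same order. In electronic energy in the gas phase, the change from B3LYP-D3(BJ)/def2-SVP to B3LYP/def2-SVP//B3LYP-D3(BJ)/def2-SVP raises the barrier, counted from the separated molecules, by 10.6 kcal/mol. For the remaining single point, in electronic energy in the gas phase, the change from B3LYP-D3(BJ)/def2-SVP to M06-2X/6-31G(d)//B3LYP-D3(BJ)/def2-SVP raises the barrier, counted from the separated molecules, by 3.3 kcal/mol. Outside that comparison, ωB97M-V/def2-TZVP, which benchmarks usually find more accurate, gives this step a barrier of 19.5 kcal/mol and a reaction energy of -30.9 kcal/mol on the same geometries.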